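How high is the barrier of the step `O=C[C:1](C[CH2:6][C:2](=O)[OH:5])=[O:4]>>O=C[C:1]1([OH:4])C[CH2:6]1.O=[C:2]=[O:5]`, and what does its transition state look like?

The forecaster could see the structures, the bonds that change, the level and the medium; it could see no number from the calculation. The reactant `O=C[C:1](=[O:4])C[CH2:6][C:2](=O)[OH:5]` carries a formyl group on the ketone carbon C1, and two methylene groups lead from C1 to the carboxylic acid carbon C2. C6 is the methylene group bound to C2. The products are `O=C[C:1]1([OH:4])C[CH2:6]1` and `O=[C:2]=[O:5]`. C1, C6 and the methylene carbon between them make up a three-membered ring in the first product, and the hydroxyl group on C1 holds the proton H5 that began on the acid. Two bonds form and two break: C6-C1 and O4-H5 form, while C6-C2 and O5-H5 break. C2-O5 rises to a double bond and C1-O4 drops to a single bond. O4, C1, C6, C2, O5 and H5 form a ring of six atoms at the transition state.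

The forecaster reasoned that this cyclic arrangement would let the proton relay and the bond reorganisation pass in a single step. It expected the closure of the three-membered ring to weigh on the barrier because C6 would have to approach C1 at an awkward angle before the new bond gave much stabilisation. It reasoned that losing carbon dioxide from an aliphatic carbon would be costly with no stabilising anion on C6. The formyl group on C1 was thought to be badly placed to delocalise charge at C6. Proton transfer between the two oxygens should be cheap in itself, but it would have to be synchronised with the two heavy-atom bond changes. The forecaster concluded that these demands would lift the barrier above typical hydrogen-shift values. It expected the proton to lie roughly midway between O5 and O4 and slightly nearer O4 because O4 would gain basicity as C6 began bonding to C1. It expected a central transition state, with carbon dioxide partly detached, the ring bond partly formed and the proton shared between the oxygens.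

For the numbers, what follows is electronic energy at ωB97M-V/def2-TZVP on geometries from B3LYP-D3(BJ)/def2-SVP in the gas phase wherever nothing else is named, with each barrier counted from the minimum at the reactant end of the path. The climb to the transition state comes out as a 55.2 kcal/mol barrier in electronic energy above the minimum at the reactant end of the path at ωB97M-V/def2-TZVP//B3LYP-D3(BJ)/def2-SVP in the gas phase. The blind forecast of 50.0 kcal/mol for the barrier in electronic energy above the minimum at the reactant end of the path at ωB97M-V/def2-TZVP//B3LYP-D3(BJ)/def2-SVP in the gas phase lies 5.2 kcal/mol under the calculated value. Between the two ends of the path the calculation places a reaction energy of 4.5 kcal/mol in electronic energy between the minima at the two ends of the path at ωB97M-V/def2-TZVP//B3LYP-D3(BJ)/def2-SVP in the gas phase.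

Next comes the geometry of the saddle point, which has a single imaginary frequency of 982i cm-1, and the path runs in one stage. O5-H5 makes up 54% of the stretching of the four forming and breaking bonds in the imaginary mode, and O4-H5 makes up 39% of the stretching of the four forming and breaking bonds in the imaginary mode. For the heavy atoms, C6-C2 makes up 5% of the stretching of the four forming and breaking bonds in the imaginary mode, and C6-C1 makes up 2% of the stretching of the four forming and breaking bonds in the imaginary mode.

On the receiving oxygen, the path ends with an O4-H5 distance of 0.97 Å at the product end of the path, and the saddle point has an O4-H5 distance of 1.13 Å at the transition state. The forecast of 1.18 Å for O4-H5 is 0.05 Å longer than the calculated value and counts as a hit. The departing bond on the acid side starts from an O5-H5 distance of 0.98 Å at the reactant end of the path and reaches an O5-H5 distance of 1.27 Å at the transition state. The forecast of 1.25 Å for O5-H5 is 0.02 Å shorter than the calculated value and counts as a hit.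

The carbon framework comes next. The bond to the carboxyl carbon starts from a C6-C2 distance of 1.53 Å at the reactant end of the path and reaches a C6-C2 distance of 1.95 Å at the transition state. The ring bond stands at a C6-C1 distance of 1.95 Å, and the path ends with a C6-C1 distance of 1.52 Å at the product end of the path.

By bond order is meant the Wiberg bond order in the IAO basis, by charge the IAO charge, at B3LYP-D3(BJ)/def2-SVP. How far has each bond come at the saddle point? The bond order of O4-H5 at the transition state, 0.49, is larger than that of C6-C1, 0.38, and the bond order of C6-C2 at the transition state, 0.51, is larger than that of O5-H5, 0.36. For the carbon framework, C6-C1 has covered 41% of the way to its product bond order at the transition state, and C6-C2 has covered 47% of the way to its product bond order. For the proton, O4-H5 has covered 54% of the way to its product bond order, and O5-H5 has covered 55% of the way to its product bond order. On average the four forming and breaking bonds stand at 49% of their change in bond order, with a synchronicity of 0.93 at the transition state. The blind forecast that the transition state would be central holds: this is a central transition state.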